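The bonds to be made and broken in `CC[S@:2](=O)[O:7][CH2:4][C:6]#[C:8]c1ccccc1Cl>>CC[S:2](=O)(=[O:7])[C:8](c1ccccc1Cl)=[C:6]=[CH2:4]` are C8-S2, which forms, and C4-O7, which breaks. As drawn, from left to right, this step is a [2,3] rearrangement of a propargyl sulfinate to an allenyl sulfone. On the left stands `CC[S@:2](=O)[O:7][CH2:4][C:6]#[C:8]c1ccccc1Cl`, an ester of a sulfinic acid. Its sulfur atom S2 carries an ethyl group, one doubly bonded oxygen and the singly bonded oxygen O7, and it is drawn with a defined configuration. O7 links S2 to the methylene carbon C4, and C4 is attached to C6, one end of the triple bond C8-C6. The other end of that triple bond, C8, bears a phenyl ring with a chlorine atom on the ring carbon next to the point of attachment. On the right stands `[CH2:4]=[C:6]=[C:8](c1ccccc1Cl)[S:2](=O)(=[O:7])CC`, a compound that is both a sulfone and an allene. Here S2 carries the ethyl group, two doubly bonded oxygens, one of them O7, and C8, and the drawing gives it no configuration. C8 also holds the chlorinated ring, C6 is the middle carbon of the allene, and C4 is its methylene end. In the drawing, C6-C4 rises to a double bond, O7-S2 rises to a double bond, and C8-C6, a triple bond on the left, is a double bond on the right. The reacting atoms S2, O7, C4, C6 and C8 form a ring of five atoms at the transition state. Each reaction energy is taken between the reactant and the product, each at its lowest located minimum; one set of geometries, optimised at B3LYP-D3(BJ)/def2-SVP, serves both levels; the energies are electronic, in the gas phase. The reaction energy of this step is 1.1 kcal/mol at B3LYP-D3(BJ)/def2-SVP, -11.2 kcal/mol at ωB97M-V/def2-TZVP, a shift of -12.3 kcal/mol; so the reaction energy changes sign with the level. Among the 85 steps counted for this class, the shift has a median of -12.5 kcal/mol, eight of ten from -13.7 kcal/mol to -11.4 kcal/mol; not among those counted, this step lies inside that span. As to a further step of the class, take 12.5 kcal/mol off the value at B3LYP-D3(BJ)/def2-SVP, and the result estimates that step's reaction energy at ωB97M-V/def2-TZVP, with a margin of 1.2 kcal/mol (how far that span reaches from its median); that margin is on the change of level alone. For this step the rule yields 1.1 kcal/mol less 12.5 kcal/mol, that is -11.4 kcal/mol; the calculation at ωB97M-V/def2-TZVP has -11.2 kcal/mol; the two values lie 0.2 kcal/mol apart, inside the margin; without the median shift the two values lie 12.3 kcal/mol apart.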